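In `CC(=O)N(C)[CH2:2][CH2:9][S@:5](C)=[O:1]>>CC(=O)N(C)[CH:2]=[CH2:9].C[S:5][OH:1]`, the reacting carbon C2 carries an amide nitrogen and two hydrogens, one of them H2; the nitrogen bears a methyl group and an acetyl group. C9, the neighbour of C2, carries two hydrogens and the sulfur S5. S5 bears a methyl group and the oxygen O1, is joined to O1 by a drawn double bond, and is drawn as a stereocentre. The step drawn here, read from left to right, is a sulfoxide syn elimination. The left side is one open-chain molecule, `CC(=O)N(C)[CH2:2][CH2:9][S@:5](C)=[O:1]`, in which the two carbons C2 and C9 link the amide nitrogen to the sulfinyl sulfur. The right side holds two molecules. One is `[CH2:9]=[CH:2]N(C)C(C)=O`, an amide whose nitrogen now carries a vinyl group built from C2 and C9. The other is `C[S:5][OH:1]`, methanesulfenic acid, in which S5 is bonded to its methyl group and to O1, and O1 is bonded to the former H2. The sulfur-oxygen bond is drawn single on this side. H2 passes from C2 to O1: H2-C2 breaks and H2-O1 is a new bond. C9-S5 breaks as well, and C2-C9 rises to a double bond.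

A reaction energy is the difference between the separate, relaxed molecules of the two sides; electronic energies in the gas phase are used throughout; one set of geometries, optimised at B3LYP-D3(BJ)/def2-SVP, serves both levels. This step's reaction energy reads 9.3 kcal/mol at B3LYP-D3(BJ)/def2-SVP and 16.4 kcal/mol at ωB97M-V/def2-TZVP; the shift is +7.1 kcal/mol. In this class, with 87 steps counted, the shift has its median at +6.2 kcal/mol; +4.6 kcal/mol to +7.3 kcal/mol holds eight of ten; this step, one of those counted, lies inside that span. With a further step of this class in hand, add 6.2 kcal/mol to its reaction energy at B3LYP-D3(BJ)/def2-SVP to estimate the one at ωB97M-V/def2-TZVP, allowing 1.6 kcal/mol (how far the span above reaches from its median); the margin is on the shift between the two levels alone, not on how accurate either level is. On this step: 9.3 kcal/mol plus 6.2 kcal/mol gives 15.5 kcal/mol; the value computed at ωB97M-V/def2-TZVP is 16.4 kcal/mol; the difference, 0.9 kcal/mol, is inside the margin.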